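`CO[C:6]1=[CH:7][CH2:5][C:9](=O)[O:2][CH2:3]1>>CO[C:6]([CH:7]=[CH2:5])=[CH2:3].O=[C:9]=[O:2]`

`O=[C:9]1[CH2:5][CH:7]=[C:6](C(F)(F)F)[CH2:3][O:2]1>>O=[C:9]=[O:2].FC(F)(F)[C:6]([CH:7]=[CH2:5])=[CH2:3]`

Taken from left to right as drawn, the one reaction is a retro-hetero-Diels-Alder loss of carbon dioxide from a 3,6-dihydro-2-pyranone to a diene and so is the other.

The methoxy member and the trifluoromethyl member share their skeleton and their bond changes. On the left-hand side of each stands one molecule, a six-membered ring of C3, O2, C9, C5, C7 and C6, with a carbonyl oxygen on C9 and a double bond between C6 and C7. On the right-hand side of each stand two molecules: carbon dioxide, built from C9, O2 and the carbonyl oxygen, and an open-chain diene with C3, C6, C7 and C5 in a row. Two ring bonds are gone on the right: C5-C9 breaks and C3-O2 breaks. C5-C7 rises to a double bond. C6-C3 rises to a double bond. O2-C9 rises to a double bond. C7-C6 drops to a single bond. The one group that is changed is the group on C6: methoxy in the methoxy member, trifluoromethyl in the trifluoromethyl member. On the left-hand side it sits on a ring carbon whose bonds change, next to C3 and C7, and neither broken bond touches that carbon. On the right-hand side it sits on C6 again, an inner carbon of the diene.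

The structures of reactants and products were optimised once, at B3LYP-D3(BJ)/def2-SVP, and both levels use them; neither the kind of energy nor the medium changes: each number is an electronic reaction energy in the gas phase; two reaction energies within 1.0 kcal/mol of each other are too close to call; otherwise the more negative one is named as the lower; one definition serves both members: right-hand side less left-hand side, taken between the separate, relaxed molecules of the two sides.

The methoxy member has a reaction energy of 1.0 kcal/mol at B3LYP-D3(BJ)/def2-SVP, the trifluoromethyl member one of 2.7 kcal/mol: a difference of 1.7 kcal/mol, and the methoxy member lies lower.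

Taken at B3LYP-D3(BJ)/def2-TZVP, the reaction energy is -5.2 kcal/mol in the methoxy member's case and -3.5 kcal/mol in the trifluoromethyl member's, so that the methoxy member lies 1.7 kcal/mol lower.

The difference, the trifluoromethyl member's reaction energy less the methoxy member's, is itself a reaction energy: that of a formal exchange, the trifluoromethyl member's reaction run forwards and the methoxy member's run backwards.

The step from B3LYP-D3(BJ)/def2-SVP to B3LYP-D3(BJ)/def2-TZVP changes the reaction energy of the methoxy member by -6.2 kcal/mol and that of the trifluoromethyl member by -6.2 kcal/mol; the difference is +1.7 kcal/mol both times: unchanged to the tenth.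

For 387 pairs from 306 reactions of the class, a pair's difference changes by a median of 0.3 kcal/mol, against 6.6 kcal/mol for a reaction energy alone, both as sizes; in eight pairs out of ten the change is 0.8 kcal/mol or less; a lower member is named at B3LYP-D3(BJ)/def2-SVP in 285 pairs; at B3LYP-D3(BJ)/def2-TZVP that member stays lower in 259, gives way in none, and the call is too close in 26; this pair was itself counted.

On a further pair from this class, the difference at B3LYP-D3(BJ)/def2-SVP serves as the estimate at B3LYP-D3(BJ)/def2-TZVP, to within 0.8 kcal/mol eight times out of ten; the lower member stays the lower in 259 of 285 pairs that can be ranked; the 0.3 kcal/mol of a difference compares with 6.6 kcal/mol for a reaction energy on its own: at least double; agreement between the two settings is counted; the accuracy of either level is a separate matter.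

In this pair the difference is the same to the tenth at both settings, within the rule's 0.8 kcal/mol; the ranking is the same both times: the methoxy member lies lower at B3LYP-D3(BJ)/def2-SVP and at B3LYP-D3(BJ)/def2-TZVP.

How often such an estimate holds was counted on some computed cases of the class; for further cases it may hold less often.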